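On seeing `C=C[N:1]([CH3:5])[CH3:7].[O:6]=[CH2:9]>>C=C[N:1]=[CH2:7].[CH3:9][O:6][CH3:5]`, the forecaster thought of one cyclic transfer in which a methyl group and a hydrogen move at once. Partner A is `C=C[N:1]([CH3:5])[CH3:7]`, which bears N1, H7, C5 and C7, and partner B is `[CH2:9]=[O:6]`, which bears O6 and C9. As drawn, N1 carries a vinyl group and two methyl carbons, C5 and C7. Two bonds form, C9-H7 and C5-O6, and two break, H7-C7 and C5-N1. Meanwhile C7-N1 rises to a double bond and C9-O6 drops to a single bond. The reacting atoms N1, C5, O6, C9, H7 and C7 form a ring of six atoms at the transition state.

The forecaster reasoned that the methyl transfer would be the difficult part. A methyl carbon passing from nitrogen to oxygen should go through a nearly trigonal arrangement with partial bonds to both atoms. The forecaster argued that the cyclic geometry would prevent a collinear approach. Alkyl migrations of this kind were thought to carry much larger barriers than hydrogen shifts. The forecaster judged that nothing in the two partners would relieve that cost. It reasoned that the nitrogen would give limited help, that the carbonyl would be unactivated and that the vinyl group would only mildly stabilize the developing imine. The hydrogen transfer was thought to be the easier component. The forecaster reasoned that the nitrogen lone pair would push electron density toward H7 and that C9 would be a good acceptor. The forecaster concluded that the methyl transfer would govern the barrier. For the geometry, C5 should sit roughly midway between N1 and O6, with C5-O6 stretched. The hydrogen transfer should be somewhat less advanced than the methyl transfer in its bond breaking. The forecaster concluded that the transition state would be central, since both bond changes should be substantial but incomplete and the reaction should not be strongly exothermic.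

The optimised saddle point supplies the geometry. For the new bond at oxygen, the calculation has a C5-O6 distance of 2.03 Å at the transition state, set beside a C5-O6 distance of 1.41 Å at the product end of the path. The blind forecast of 2.05 Å for C5-O6 at the transition state was 0.02 Å too long, which counts as a hit. The carbon-hydrogen bond at C7 appears with an H7-C7 distance of 1.10 Å at the reactant end of the path and an H7-C7 distance of 2.24 Å at the transition state. The forecast of 1.35 Å for H7-C7 was 0.89 Å too short. The ring holds two further bonds. At the carbonyl carbon, the optimised structure has a C9-H7 distance of 1.14 Å, beside a C9-H7 distance of 1.11 Å at the product end of the path. At nitrogen, the computed path has a C5-N1 distance of 1.45 Å at the reactant end of the path and a C5-N1 distance of 1.97 Å at the transition state.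

The next question is how far each bond has come, and by bond order is meant the Wiberg bond order in the IAO basis, by charge the IAO charge, at B3LYP-D3(BJ)/def2-SVP. For the two bonds to the moving hydrogen, H7-C7 has made 95% of its change in bond order at the transition state, and C9-H7 has made 94% of its change in bond order. For the two bonds to the moving methyl carbon, C5-O6 has made 43% of its change in bond order, and C5-N1 has made 54% of its change in bond order. The forecast that the hydrogen transfer would be less advanced than the methyl transfer in its bond breaking does not hold. Over the whole ring, the four forming and breaking bonds have made 71% of their change in bond order on average. The blind forecast that the transition state would be central does not hold: the saddle point is late. The path runs in two stages through a single transition state, with no minimum between them. Turning to the sequence, along the path H7-C7 and C9-H7 change together, and along the path C5-O6 lags behind H7-C7.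

Charge moves between the molecules as well: partner A has given up 0.49 e of charge at the transition state, and partner B has taken up 0.49 e of charge at the transition state. Within the carbonyl, the oxygen carries a charge of -0.38 e on O6 at the reactant end of the path and a charge of -0.54 e on O6 at the transition state. Its carbon carries a charge of 0.15 e on C9 at the reactant end of the path and a charge of -0.13 e on C9 at the transition state.

What remains is the energy of the step. For what follows, the level is ωB97M-V/def2-TZVP//B3LYP-D3(BJ)/def2-SVP in the gas phase and the energies are given in electronic energy, unless something else is named; a barrier is counted from the complex of the two partners. Split into distortion and interaction, the 141.7 kcal/mol of electronic energy to distort partner A, the 37.1 kcal/mol of electronic energy to distort partner B and the electronic interaction energy of -93.3 kcal/mol between them add up to the barrier of 85.5 kcal/mol in electronic energy above the separated molecules at B3LYP-D3(BJ)/def2-SVP in the gas phase. For the step as a whole, the calculation has a reaction energy in electronic energy between the minima at the two ends of the path at ωB97M-V/def2-TZVP//B3LYP-D3(BJ)/def2-SVP in the gas phase that comes to 12.9 kcal/mol. The climb to the saddle point comes out as a barrier in electronic energy above the complex of the two partners at ωB97M-V/def2-TZVP//B3LYP-D3(BJ)/def2-SVP in the gas phase that comes to 97.6 kcal/mol. The blind forecast of 52.0 kcal/mol for the barrier in electronic energy above the complex of the two partners at ωB97M-V/def2-TZVP//B3LYP-D3(BJ)/def2-SVP in the gas phase was 45.6 kcal/mol too low.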